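`C[C@@H:8]1[CH:5]=[C:7](C(=O)C(F)(F)F)[CH2:2][N:1]=[N:4]1>>C/[CH:8]=[CH:5]\[C:7](C(=O)C(F)(F)F)=[CH2:2].[N:1]#[N:4]`

`C[C@H:8]1[CH:5]=[C:7](c2cccc(Cl)c2)[CH2:2][N:1]=[N:4]1>>C/[CH:8]=[CH:5]\[C:7](c1cccc(Cl)c1)=[CH2:2].[N:1]#[N:4]`

The pair shown is made of two reactions of a single class: from left to right as drawn, a retro-Diels-Alder loss of dinitrogen from a 3,6-dihydropyridazine to a diene each time.

The group on C7 is what is changed between the two reactions: a trifluoroacetyl group in the trifluoroacetyl member, a 3-chlorophenyl group in the 3-chlorophenyl member. The left-hand side of each reaction is a single molecule, a six-membered ring with two neighbouring nitrogen atoms. Read around that ring, the atoms are N1, N4, C8, C5, C7 and C2, with N1-N4 and C5-C7 drawn as double bonds. The right-hand side of each reaction is two molecules: an open-chain diene and dinitrogen. The bond changes are the same in both members. Two bonds break, C8-N4 and C2-N1, and the right-hand side has no dihydropyridazine ring. C8-C5 rises to a double bond, and so does C7-C2. C5-C7 drops to a single bond. N1-N4 rises to a triple bond. The changed group sits directly on an atom whose bonds change. On the left-hand side, C7 is the ring carbon bonded to C5 and C2. On the right-hand side, the group is still on C7, an inner carbon of the diene. C2, the carbon of the broken bond C2-N1, is a neighbour of C7. C5 separates C7 from C8, the carbon of the broken bond C8-N4.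

Either member's reaction energy is a difference between the separate, relaxed molecules of the two sides: right-hand side less left-hand side; lower means more negative or less positive, and a lower member is named only where the two differ by more than 1.0 kcal/mol; neither the level nor the medium changes: each number is a reaction energy at B3LYP-D3(BJ)/def2-SVP in the gas phase; reactants and products keep the structures optimised at B3LYP-D3(BJ)/def2-SVP, where their harmonic frequencies are computed as well; free energy is meant at 298.15 K, with each molecule as an ideal gas at 1 atm; both reactions split one molecule into two; the entropy gained with the new free motion enters only the free energy, with a minus sign.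

For the reaction energy in electronic energy the calculation returns -26.9 kcal/mol for the trifluoroacetyl member and -28.5 kcal/mol for the 3-chlorophenyl member: a difference of 1.6 kcal/mol, and the 3-chlorophenyl member lies lower.

In free energy the trifluoroacetyl member shows a reaction energy of -42.3 kcal/mol, the 3-chlorophenyl member one of -43.1 kcal/mol, 0.8 kcal/mol from each other: no lower member is named.

The difference, the 3-chlorophenyl member's reaction energy less the trifluoroacetyl member's, is what a formal exchange would cost or give: the 3-chlorophenyl member's reaction forwards together with the trifluoroacetyl member's backwards.

The trifluoroacetyl member's reaction energy shifts by -15.4 kcal/mol between electronic energy and free energy; the 3-chlorophenyl member's shifts by -14.6 kcal/mol; the difference was -1.6 kcal/mol and becomes -0.8 kcal/mol: a change of 0.8 kcal/mol.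

In this class, where 315 pairs of 253 reactions are counted, a pair's difference changes by a median of 0.4 kcal/mol, against 14.8 kcal/mol for a reaction energy alone, both as sizes; in eight pairs out of ten the change is 0.8 kcal/mol or less; a lower member can be named in electronic energy in 240 pairs: in free energy the same member is lower in 216, the other in none, and the call is too close in 24; this pair was itself counted.

In the case of one more pair from this class, take the difference in free energy to be its value in electronic energy: within 0.8 kcal/mol of that value eight times out of ten; the ranking is kept in 216 of 240 ranked pairs; single reaction energies are shifted at least twice as much, 14.8 kcal/mol against 0.4 kcal/mol in the median; the accuracy of the harmonic treatment is not what these counts test.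

Held against that rule, this pair's difference changes by 0.8 kcal/mol, within the rule's 0.8 kcal/mol; the ranking that can be given in electronic energy, with the 3-chlorophenyl member lower, is too close to call in free energy.

How often such an estimate holds was counted on some computed cases of the class; for further cases it may hold less often.

On the same geometries the more reliable ωB97M-V/def2-TZVP gives electronic reaction energies of -33.1 kcal/mol for the trifluoroacetyl member and -33.3 kcal/mol for the 3-chlorophenyl member. By those values the two reaction energies are too close to rank.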